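The first thought on seeing the structures concerns the drawn reaction: `[C@@H]1(COC[CH:6]=[CH2:3])CN2C(CC[C@]2(c2ccc(cc2)Cl)O1)=O.[C:9](#[N+:1][O-:2])C1CCCCC1>>O=C1CC[C@]2(c3ccc(cc3)Cl)O[C@H](COC[C@@H:6]3[CH2:3][C:9](=[N:1][O:2]3)C3CCCCC3)CN12`. The drawing shows a cycloaddition of a nitrile oxide to a terminal alkene. The substrate bears an allyl ether arm that ends in C6 and C3, and the cyclohexyl nitrile oxide brings C9, N1 and O2. In the product, C3-C9 and C6-O2 are the new bonds. The forecaster was shown the structures, the bonds that change, the method and what was asked, but no number.

The forecaster judged that the alkene would be unactivated. It reasoned that the ether oxygen would exert only a mild inductive effect and give no conjugative help. The forecaster thought the bicyclic lactam and the chlorophenyl group too remote to affect the barrier other than through dispersion contact with the nitrile oxide. The main cost should be the bending of the nitrile oxide and the distortion of the alkene. The forecaster argued that both partners would be large and polarizable, and that attraction between them at the transition state should bring the barrier down. The alkyl substituents on both partners were thought to help slightly. The forecaster expected an early transition state because the step should be strongly exothermic. The forecaster expected C3-C9 to be the shorter of the two forming bonds. It assumed that C6-O2 would be the longer one despite oxygen's smaller size, because the substituted carbon C6 should be harder to reach.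

Both geometries and energies were obtained with a neural network potential named OrbMol v2. The potential approximates ωB97M-V with def2-TZVPD. A small network trained on related steps at the potential's target DFT level corrected geometries and energies alike. The zero is the separated molecules, in gas-phase electronic energy. For the step as drawn, the calculation arrives at a 5.9 kcal/mol barrier; the blind guess of 10.0 kcal/mol for the barrier came out 4.1 kcal/mol too high. The overall change comes to a -55.4 kcal/mol reaction energy, between the separate, relaxed molecules of both sides. The path started from one starting conformer.

GFN2-xTB provided both the charges and the Wiberg bond orders. Between the two partners, the substrate has given up electron density at the transition state, and the cyclohexyl nitrile oxide has taken up electron density at the transition state. The bonds present in the reactants show a C3-C6 bond order of 1.69 at the transition state, a C9-N1 bond order of 2.11 and an N1-O2 bond order of 1.34. The two new bonds show a C3-C9 bond order of 0.27 and a C6-O2 bond order of 0.18. The product has C3-C9 measuring 1.51 Å at the end of the path and C6-O2 measuring 1.45 Å at the product end of the path.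

The carbon-carbon contact comes next, with C3-C9 at 2.16 Å in the transition state; the guess of 2.25 Å for C3-C9 turned out 0.09 Å too long. The optimised structure shows C6-O2 at 2.32 Å in the transition state; the guess of 2.38 Å for C6-O2 was 0.06 Å too long.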